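Which bonds must be made and broken in `C[C:6]([CH3:4])=[CH:5]/[C:2](C)=[N:1]/c1ccc(Cl)cc1>>C[C:6](=[CH2:4])/[CH:5]=[C:2](/C)[NH:1]c1ccc(Cl)cc1`? H4-N1 forms and H4-C4 breaks. Is that all the drawing asks for? Read along the chain of the reactant: N1 is double-bonded to C2, C2 is singly bonded to C5, and C5 is double-bonded to C6. C6 carries two methyl groups, and one of them, C4, holds H4. C2 has a methyl group of its own, and N1 bears a chlorophenyl ring with the chlorine opposite the nitrogen. Now compare the two sides. C4-C6 rises to a double bond. C2-N1 drops to a single bond. C5-C2 rises to a double bond, and C6-C5 drops to a single bond.

The step drawn here, read from left to right, is a [1,5] sigmatropic shift of hydrogen from a methyl group, cis to the imine carbon and facing the lone pair of nitrogen, to the nitrogen of a 1-azadiene, giving a dienamine.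

A drawing carries no energy, so what has to be known? The saddle point and the minima on both sides were optimised at B3LYP-D3(BJ)/def2-SVP, and every other level here is a single point on those geometries. How high is the barrier at the level of the geometry? What does each other level do to that number, in which direction and by how much? Energies are given in electronic energy at B3LYP-D3(BJ)/def2-SVP in the gas phase and a barrier is counted from the reactant at its lowest located minimum, unless something else is named.

Each shift has to be known, sign and size, before any height is read. What does M06-2X/6-31G(d) do? With B3LYP-D3(BJ)/def2-SVP as the reference, M06-2X/6-31G(d)//B3LYP-D3(BJ)/def2-SVP gives a barrier, counted from the reactant at its lowest located minimum, that is 5.5 kcal/mol higher, in electronic energy in the gas phase. And M06-2X/def2-TZVP? With B3LYP-D3(BJ)/def2-SVP as the reference, M06-2X/def2-TZVP//B3LYP-D3(BJ)/def2-SVP gives a barrier, counted from the reactant at its lowest located minimum, that is 3.4 kcal/mol higher, in electronic energy in the gas phase. What remains is PBE0-D3(BJ)/def2-TZVP. With B3LYP-D3(BJ)/def2-SVP as the reference, PBE0-D3(BJ)/def2-TZVP//B3LYP-D3(BJ)/def2-SVP moves the barrier, counted from the reactant at its lowest located minimum, by no more than 0.6 kcal/mol, in electronic energy in the gas phase: the two values count as about the same.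

A shift alone leaves the height itself open, and a careful reader asks for the barriers in the same order. On the geometries optimised at B3LYP-D3(BJ)/def2-SVP, the saddle point's and those of the minima on both sides, the barrier in electronic energy above the reactant at its lowest located minimum in the gas phase comes to 24.9 kcal/mol at B3LYP-D3(BJ)/def2-SVP, 30.4 kcal/mol at M06-2X/6-31G(d), 28.3 kcal/mol at M06-2X/def2-TZVP and 24.3 kcal/mol at PBE0-D3(BJ)/def2-TZVP.

The far end of the path needs the same questioning. Where does the product stand relative to the reactant at each of these levels? The geometry's own level delivers a reaction energy of 3.9 kcal/mol in electronic energy between the reactant and the product, each at its lowest located minimum at B3LYP-D3(BJ)/def2-SVP in the gas phase. The next single point brings a reaction energy of 7.6 kcal/mol in electronic energy between the reactant and the product, each at its lowest located minimum at M06-2X/6-31G(d)//B3LYP-D3(BJ)/def2-SVP in the gas phase. The one after it brings a reaction energy of 3.9 kcal/mol in electronic energy between the reactant and the product, each at its lowest located minimum at M06-2X/def2-TZVP//B3LYP-D3(BJ)/def2-SVP in the gas phase. The series closes with a reaction energy of 3.9 kcal/mol in electronic energy between the reactant and the product, each at its lowest located minimum at PBE0-D3(BJ)/def2-TZVP//B3LYP-D3(BJ)/def2-SVP in the gas phase.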